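Study note, groups at the reacting atoms, read straight off the drawing: `Cl[C:7]1=[C:10](C2OCCO2)[O:1][C:4](=[O:9])[C:3]1=[O:6]>>[O+:9]#[C-:4].Cl[C:7]([C:10](C1OCCO1)=[O:1])=[C:3]=[O:6]`. Chlorine sits on C7, and a dioxolane ring sits on C10, joined through the carbon between its two oxygens; that carbon bears one hydrogen. As drawn, from left to right, this step is a loss of carbon monoxide from a furan-2,3-dione to an alpha-oxoketene.

The starting molecule has a five-membered ring of four carbons and one oxygen, running C3, C4, O1, C10, C7 and back to C3. No ring atom bears a hydrogen. C4 is the lactone carbonyl carbon: it bears O9 through a double bond and is bonded to ring oxygen O1 and to C3. C3 is a ketone carbon bearing O6, so the two carbonyl groups stand side by side. C7-C10 is the one carbon-carbon double bond of the ring, and O1 links C10 to C4.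

Two bonds break, O1-C4 and C4-C3, and C4 is the atom common to both. C4 departs with O9 alone. C4-O9 rises to a triple bond, and that pair is the carbon monoxide, drawn with a formal minus charge on C4 and a formal plus charge on O9. The five-membered ring is gone, and the other product is an open chain. O1-C10 rises to a double bond, and C10 is now a ketone carbon carrying the dioxolane ring. C7-C10 drops to a single bond. C3-C7 rises to a double bond, and C7 now carries chlorine, C10 and the ketene carbon C3. O6 is drawn doubly bonded to C3 on both sides of the arrow. The dioxolane ring and the carbon-chlorine bond are drawn the same on both sides too.

Both barriers count from the reactant at its lowest located minimum, at B3LYP-D3(BJ)/def2-SVP in the gas phase, with geometries and harmonic frequencies of that level; in this class one molecule passes through the saddle point. The energy that vibrations keep at absolute zero, the zero-point energy, differs between starting point and saddle point: that difference is added. In electronic energy 30.1 kcal/mol, with zero-point energy 27.4 kcal/mol: this reaction's correction comes to -2.7 kcal/mol. Over 313 counted reactions of the class: a median of -2.8 kcal/mol, -3.0 kcal/mol to -2.5 kcal/mol for four in five. Among these reactions a correction of -2.8 kcal/mol brought the electronic barrier to the one with zero-point energy, within a margin of 0.3 kcal/mol, in at least four cases in five. Here: 27.3 kcal/mol with the median correction, 27.4 kcal/mol by the calculation: 0.1 kcal/mol apart, inside the margin.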